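`CCC[C:1]#[N+:4][S-:7].CCOC(=O)[C:6]#[CH:5]`

A propyl group sits on C1 of the nitrile sulfide and an ethyl ester group sits on C6 of the alkyne in the reaction `CCC[C:1]#[N+:4][S-:7].CCOC(=O)[C:6]#[CH:5]>>CCC[c:1]1[n:4][s:7][cH:5][c:6]1C(=O)OCC`. The step drawn here, read from left to right, is a 1,3-dipolar cycloaddition of a nitrile sulfide to an alkyne. The left side holds two molecules. The nitrile sulfide `CCC[C:1]#[N+:4][S-:7]` has a triple bond between C1 and N4; N4 carries a formal positive charge and is bonded to S7, which carries a formal negative charge. C1 and S7 are the two ends of this three-atom unit. The alkyne `[CH:5]#[C:6]C(=O)OCC` is ethyl propiolate: its triple bond C6-C5 has the carbonyl carbon of the ester on C6 and a hydrogen on C5, and C6 and C5 are the two ends of this second unit. The right side holds one molecule, `CCC[c:1]1[n:4][s:7][cH:5][c:6]1C(=O)OCC`, an isothiazole with a five-membered ring of one sulfur, one nitrogen and three carbon atoms, and it carries no formal charge. Two bonds form: the new bond C1-C6 places the propyl and ester groups on neighbouring ring atoms, and the new bond S7-C5 closes the ring. C1-N4 and C6-C5 stand in the product as ring bonds. A reaction energy is the difference between the separate, relaxed molecules of the two sides; the geometries come from B3LYP-D3(BJ)/def2-SVP and stay the same at both levels; the comparison is of electronic energies in the gas phase. At M06-2X/def2-TZVP this step's reaction energy is -86.6 kcal/mol; at ωB97M-V/def2-TZVP it is -92.6 kcal/mol, a shift of -6.0 kcal/mol. For this class (396 counted steps), the shift has a median of -6.8 kcal/mol, eight of ten from -7.8 kcal/mol to -5.9 kcal/mol; this step is among those counted and lies inside that span. Given a further step of the class, the class's rule gives its reaction energy at ωB97M-V/def2-TZVP as the one at M06-2X/def2-TZVP less 6.8 kcal/mol, allowing 1.0 kcal/mol, that span's farthest reach from its median; that margin is on the change of level alone. On this step: -86.6 kcal/mol less 6.8 kcal/mol gives -93.4 kcal/mol; the value computed at ωB97M-V/def2-TZVP is -92.6 kcal/mol, 0.8 kcal/mol away, inside the margin.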